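Which bonds have to be made and broken in `O=[N+]([O-])c1ccc([C:2]2=[CH:4][CH2:3][CH:1]=[CH:6][CH2:10]2)cc1>>O=[N+]([O-])c1ccc(-[c:2]2[cH:4][cH:3][cH:1][cH:6][cH:10]2)cc1.[H][H]`?

The step drawn here, read from left to right, is a loss of dihydrogen from a cyclohexa-1,4-diene to an arene.

One bond has to be made, H3-H10, and two have to be broken, H3-C3 and C10-H10. Both hydrogens start on the reactant, `O=[N+]([O-])c1ccc([C:2]2=[CH:4][CH2:3][CH:1]=[CH:6][CH2:10]2)cc1`, which has a six-membered carbon ring with its double bonds drawn at C4-C2 and C6-C1. A para-nitrophenyl group stands on C2. H3 stands on C3, a ring methylene carbon bonded to C4 and C1, and it shares that carbon with one further hydrogen. H10 stands on C10, a ring methylene carbon bonded to C2 and C6, and it too has one further hydrogen beside it. C3 and C10 lie across the ring from each other, with two ring atoms between them on either side. C10 is bonded directly to the aryl-bearing C2, while C3 is bonded to C4, the double-bond partner of C2. Losing H3 and H10 leaves each of C3 and C10 with one hydrogen. C3-C4, C3-C1, C2-C10 and C10-C6, drawn single in the reactant, gain double-bond character as ring bonds of the arene. The drawn double bonds C4-C2 and C6-C1 become ring bonds of that arene as well. The product `O=[N+]([O-])c1ccc(-[c:2]2[cH:4][cH:3][cH:1][cH:6][cH:10]2)cc1` is a biphenyl whose other ring carries the nitro group para to the link between the rings, and H3 and H10 leave as dihydrogen, `[H][H]`.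

The barriers told here are electronic energies, all at B3LYP-D3(BJ)/def2-SVP; the zero of every barrier is the reactant at its lowest located minimum; the geometries are those optimised in the gas phase, and a solvent model enters by single-point energies on them.

This step has a barrier of 46.2 kcal/mol in the gas phase and one of 46.1 kcal/mol in a conductor-like polarizable continuum model of toluene: the change of medium shifts the barrier by -0.1 kcal/mol.

Looking at all 117 counted steps of this class, eight of ten shifts lie from -0.3 kcal/mol to -0.1 kcal/mol, around a median of -0.2 kcal/mol; this step belongs to those counted and lies at the upper edge of that span.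

As for a further step of this class, the barrier in the conductor-like model of toluene is estimated as the one in the gas phase less 0.2 kcal/mol, plus or minus 0.1 kcal/mol (so far does the span reach from its median); the margin takes up the spread of the shift: how near a continuum model comes to a real solvent is another matter.

Carried out on this step, the rule gives 46.2 kcal/mol less 0.2 kcal/mol, that is 46.0 kcal/mol, while the conductor-like model of toluene gives 46.1 kcal/mol, so that 0.1 kcal/mol lies between the two, inside the margin; with nothing taken off the gap would be the same, 0.1 kcal/mol.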